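Look at the molecule on the board: `CO[C:4](=[CH2:2])[O:7][CH2:1][C:5](c1ccccc1)=[CH2:8]`. What sits on the atoms that will react? C4 carries a methoxy group, is bonded to O7 and holds the methylene end C2 by a double bond. From O7 you step to the methylene carbon C1. Next to C1 stands C5, which carries the phenyl group and holds another methylene end, C8, by a double bond. Read the chain once more from end to end: C2, C4, O7, C1, C5, C8. Both end atoms, C2 and C8, bear hydrogens alone. Keep the methoxy group and the phenyl group in mind, because you will meet them again in a moment.

What has to happen to this chain? The step as drawn is `CO[C:4](=[CH2:2])[O:7][CH2:1][C:5](c1ccccc1)=[CH2:8]>>CO[C:4]([CH2:2][CH2:8][C:5](c1ccccc1)=[CH2:1])=[O:7]`. C2-C8 forms and O7-C1 breaks. Now compare the two ends of the arrow. C4-O7 rises to a double bond and C1-C5 rises to a double bond, while C2-C4 drops to a single bond and C5-C8 drops to a single bond. You arrive at `[CH2:1]=[C:5]([CH2:8][CH2:2][C:4](=[O:7])OC)c1ccccc1`, with an ester group at C4 and the phenyl group still on C5.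

Where is the fork, then? The bonds are the same on both paths, and so is the product. The paths go by the name of their shape. At the saddle point the reacting atoms form a ring of six atoms. On the chair path they lie roughly as in the chair form of cyclohexane, and on the boat path roughly as in its boat form.

What could you expect from the structures? The forecaster reasoned that the chair would keep the ends of the ring staggered with no eclipsing across it. It argued that the boat would lay the C4 fragment and the C5 fragment over one another. It thought that the boat would push the methoxy group and the phenyl group toward the same face. The forecaster judged that the phenyl group should widen the gap beyond that of an unsubstituted system. The forecaster expected that the chair path would have the lower barrier, and it guessed the size of the gap as well.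

The level is ωB97M-V/def2-TZVP//B3LYP-D3(BJ)/def2-SVP in the gas phase, the energies are given in electronic energy and a barrier is counted from the reactant at its lowest located minimum, unless something else is named. The blind forecast that the chair path would have the lower barrier holds: the barrier in electronic energy above the reactant at its lowest located minimum at ωB97M-V/def2-TZVP//B3LYP-D3(BJ)/def2-SVP in the gas phase on the chair path, 23.0 kcal/mol, is lower than that on the boat path, 26.0 kcal/mol. As for the size of the gap, the blind forecast of 5.0 kcal/mol for the gap by which the chair path would lie below the other, both barriers taken in electronic energy above the reactant at its lowest located minimum at ωB97M-V/def2-TZVP//B3LYP-D3(BJ)/def2-SVP in the gas phase, came out 2.0 kcal/mol too large, which counts as a hit.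

Next come the two saddle points, and for them you need one convention: the bond orders are of Wiberg's kind, in the IAO basis, at B3LYP-D3(BJ)/def2-SVP. How far has each path come at its saddle point? The transition state is early in both paths. And the two bonds that form and break? The two paths are about the same in the mean share of their change in bond order that the two forming and breaking bonds have made, the share of its change in bond order that C2-C8 has made and the share of its change in bond order that O7-C1 has made, all at the transition state. Where, then, do the two saddle points differ? The synchronicity at the boat transition state, 0.72, is smaller than that at the chair transition state, 0.78. Now take the boat path by itself and set its two bonds against each other. At the boat transition state, O7-C1 is further along than C2-C8.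

Now put the two paths side by side on energy. The chair path is favoured over the boat path, of the paths computed, and the barrier in electronic energy above the reactant at its lowest located minimum at ωB97M-V/def2-TZVP//B3LYP-D3(BJ)/def2-SVP in the gas phase of the boat path lies 3.0 kcal/mol above that of the chair path. What about the far end of the arrow? The reaction energy in electronic energy between the reactant and the product, each at its lowest located minimum at ωB97M-V/def2-TZVP//B3LYP-D3(BJ)/def2-SVP in the gas phase on the chair path, -37.5 kcal/mol, and that on the boat path, -37.5 kcal/mol, are about the same. One more pair of barriers remains, from the level that gave the geometries. The barrier in electronic energy above the reactant at its lowest located minimum at B3LYP-D3(BJ)/def2-SVP in the gas phase on the chair path, 18.8 kcal/mol, is lower than that on the boat path, 20.8 kcal/mol.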